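The forecaster thought of a cage: two bridgeheads joined by three bridges. The drawing behind that thought is this: `COC(=O)[C@@]1(NC(C)=O)C[C@@:4]2(C)[N:3]=[N:9][C@@H:8]1[N:7]=[N:2]2>>COC(=O)[C@@]1(NC(C)=O)C[C:4](C)=[N:3][N:9]=[CH:8]1.[N:7]#[N:2]`. On the left, C4 and C8 are the bridgeheads. C4 carries a methyl group and C8 carries one hydrogen. N3 and N9 make up one azo bridge and N2 and N7 make up the other. The third bridge runs through a methylene carbon and a quaternary carbon that bears the ester group and the acetamido group. On the right stand dinitrogen and a six-membered ring in which C4 is double-bonded to N3, C8 is double-bonded to N9, and N3 and N9 are joined by a single bond. C4-N2 and N7-C8 break, so N2 and N7 leave as one molecule. As drawn, from left to right, this step is a retro-Diels-Alder loss of dinitrogen from the bridged adduct of an azine and an alkene or allene.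

What can be said from the drawing alone? The forecaster reasoned that forming a very strong triple bond and gaining conjugation in the product ring would supply an enormous driving force. The forecaster concluded that the transition state should therefore sit early and look like the reactant. The forecaster argued that the departing fragment would stabilise itself as it left, and that this should keep the barrier from climbing high. The forecaster judged that the two breaking bonds would stretch unequally. The forecaster reasoned that a quaternary bridgehead with a methyl group should accommodate partial positive or radical character as its bond loosened, while C8 with its single hydrogen would do so less well. C4-N2 was expected to stretch the further of the two, and N7-C8 was expected to trail slightly.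

Each of these claims needs its own test, and the energies have to be pinned down for that. Unless the sentence names something else, read every energy as free energy (low modes after Grimme, 1 M) at ωB97M-V/def2-TZVP on geometries from B3LYP-D3(BJ)/def2-SVP in the gas phase and every barrier as measured from the minimum at the reactant end of the path. What does the whole step yield in energy? The calculation arrives at a reaction energy that comes to -43.9 kcal/mol between the minima at the two ends of the path, in free energy (low modes after Grimme, 1 M) at ωB97M-V/def2-TZVP//B3LYP-D3(BJ)/def2-SVP in the gas phase.

Does the surrounding medium have any say in the height of the climb? The barrier, counted from the minimum at the reactant end of the path, moves by 0.3 kcal/mol on the way from the gas phase into a conductor-like polarizable continuum model of acetonitrile, at B3LYP-D3(BJ)/def2-SVP, in electronic energy: the two values count as about the same. The second model of that liquid is the next thing to check: the barrier, counted from the minimum at the reactant end of the path, moves by 0.0 kcal/mol on the way from the gas phase into the SMD (solvation model based on density) continuum model of acetonitrile, at B3LYP-D3(BJ)/def2-SVP, in electronic energy: the two values count as about the same. A different liquid remains to be tried, and there the barrier, counted from the minimum at the reactant end of the path, moves by 0.1 kcal/mol on the way from the gas phase into the SMD (solvation model based on density) continuum model of toluene, at B3LYP-D3(BJ)/def2-SVP, in electronic energy: the two values count as about the same.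

How high, then, is the climb itself, and how much does the answer depend on the method? With the saddle point and the minima on both sides kept as optimised at B3LYP-D3(BJ)/def2-SVP, the barrier in free energy (low modes after Grimme, 1 M) above the minimum at the reactant end of the path in the gas phase comes to 7.5 kcal/mol at B3LYP-D3(BJ)/def2-SVP, 6.2 kcal/mol at B3LYP-D3(BJ)/def2-TZVP, 10.0 kcal/mol at M06-2X/6-31G(d), 9.0 kcal/mol at M06-2X/def2-TZVP and 10.3 kcal/mol at ωB97M-V/def2-TZVP. The blind forecast of 23.0 kcal/mol for the barrier in free energy (low modes after Grimme, 1 M) above the minimum at the reactant end of the path at ωB97M-V/def2-TZVP//B3LYP-D3(BJ)/def2-SVP in the gas phase turned out 12.7 kcal/mol too high.

The geometry comes next. What has to be known about the breaking bonds is where they start and what length they reach at the top of the climb. The optimised cage has C4-N2 at 1.48 Å at the reactant end of the path and N7-C8 at 1.48 Å. The calculation has C4-N2 at 1.81 Å at the transition state. The forecast of 2.15 Å for C4-N2 turned out 0.34 Å too long. For the other breaking bond, the structure has N7-C8 at 1.80 Å. The forecast of 2.02 Å for N7-C8 turned out 0.22 Å too long. Set side by side, C4-N2 at the transition state, 1.81 Å, and N7-C8, 1.80 Å, are about the same.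

Lengths alone leave open how much bonding survives, so the electrons have to be asked as well. Bond orders are Wiberg bond orders in the IAO basis and charges are IAO charges, at B3LYP-D3(BJ)/def2-SVP. The calculation assigns a bond order of 0.56 for C4-N2 at the transition state and a bond order of 0.58 for N7-C8. In direct comparison, the bond order of C4-N2 at the transition state, 0.56, and that of N7-C8, 0.58, are about the same. The departing nitrogen pair carries a bond order of 2.32 for N2-N7 at the transition state. Inside the ring that remains, the calculation has a bond order of 1.23 for C4-N3, a bond order of 1.27 for C8-N9 and a bond order of 1.57 for N9-N3.

How far along their change do the breaking bonds stand? C4-N2 has made 41% of its change in bond order, and N7-C8 has made 41% of its change in bond order. At the transition state, C4-N2 and N7-C8 are about equally far along. Over the whole path, along the path C4-N2 and N7-C8 change together. What of the course as a whole? The path has a single stage. One question remains, the place of the saddle point on that path. The blind forecast that the transition state would be early does not hold: the saddle point is central.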